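Note to self, for when I come back to this step: `[H]/[N:3]=[CH:7]\C.C=[C:5](N)/[C:8](C)=[N:2]\[H]>>C[C:8]#[N:2].C=[C:5](N)[CH:7](C)[NH2:3]`.

What sits where, straight from the drawing. In `[H]/[N:3]=[CH:7]\C`, N3 carries one hydrogen and is double-bonded to C7, and C7 carries a methyl group and a hydrogen. In `[H]/[N:2]=[C:8](/C)[C:5](=C)N`, N2 carries H2 and is double-bonded to C8; C8 carries a methyl group and is joined to C5; C5 carries an amino group and a methylene end.

Now across the arrow. Two bonds form, C5-C7 and N3-H2, and two break, C5-C8 and N2-H2. C7-N3 drops to a single bond, and C8-N2 rises to a triple bond. The carbon unit around C5 changes partner from C8 to C7, and H2 changes from N2 to N3. C8 and N2 leave with the methyl group on C8, as the molecule with the cyano group. At the saddle point the reacting atoms form a ring of six atoms: C5, C7, N3, H2, N2 and C8.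

The saddle point and the minima on both sides were optimised at B3LYP-D3(BJ)/def2-SVP in the gas phase. Every other level here is a single point on those geometries. Open for me: what does going to each other level do to the barrier of this step, and in which direction? How high is the barrier at each level? What does the reaction energy come to at each? Convention for everything below: the level is B3LYP-D3(BJ)/def2-SVP in the gas phase and the energies are given in electronic energy, unless something else is named; a barrier is counted from the separated molecules.

Shifts, then. For the dispersion term, at B3LYP-D3(BJ)/def2-SVP, in electronic energy, the D3(BJ) dispersion term lowers the barrier, counted from the separated molecules, by 8.1 kcal/mol. For the other single point, set against B3LYP-D3(BJ)/def2-SVP, M06-2X/def2-TZVP//B3LYP-D3(BJ)/def2-SVP raises the barrier, counted from the separated molecules, by 8.3 kcal/mol, both in electronic energy in the gas phase.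

Now the barriers themselves, in the same order of levels. Keeping the structures of the saddle point and of the minima on both sides as B3LYP-D3(BJ)/def2-SVP gave them, the barrier in electronic energy above the separated molecules in the gas phase is 44.1 kcal/mol at B3LYP-D3(BJ)/def2-SVP, 52.1 kcal/mol at B3LYP/def2-SVP and 52.4 kcal/mol at M06-2X/def2-TZVP.

Last item, the overall step. The geometry's own level has a reaction energy in electronic energy between the separate, relaxed molecules of the two sides at B3LYP-D3(BJ)/def2-SVP in the gas phase that comes to -11.6 kcal/mol. Next to it stands a reaction energy in electronic energy between the separate, relaxed molecules of the two sides at B3LYP/def2-SVP//B3LYP-D3(BJ)/def2-SVP in the gas phase that comes to -11.5 kcal/mol. For the remaining level, the calculation has a reaction energy in electronic energy between the separate, relaxed molecules of the two sides at M06-2X/def2-TZVP//B3LYP-D3(BJ)/def2-SVP in the gas phase that comes to -15.6 kcal/mol.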